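Bonds to make and break, read off `Fc1cccc([CH2:4][CH2:6][O:1][CH:2]=[O:5])c1>>[OH:5][CH:2]=[O:1].Fc1cccc([CH:4]=[CH2:6])c1`: H4-O5 forms, H4-C4 breaks, C6-O1 breaks. As drawn, from left to right, this step is an ester pyrolysis (syn elimination of an acid from a carboxylic or carbonic ester).

Notes on the reactant, `[O:5]=[CH:2][O:1][CH2:6][CH2:4]c1cccc(F)c1`: it is a formate ester. The alkyl side of the ester is a two-carbon chain. C6 is the methylene carbon bonded to the ester oxygen O1, and C4 is the methylene carbon bonded to the benzene ring. The ring carries a fluorine meta to the chain, and none of its atoms is a reacting atom. C4 bears two hydrogens, and H4 is one of them. C2 is the formyl carbon: it bears one hydrogen, the carbonyl oxygen O5 and the ester oxygen O1, and it has no carbon substituent.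

Between H4 and O5 lie C4, C6, O1 and C2, in that order along the bonds. At the saddle point these four, with H4 and O5, form a ring of six atoms.

C6-O1 is the sole link between the chain and the formyl group, so two molecules result. One is `[CH2:6]=[CH:4]c1cccc(F)c1`, a styrene: C4-C6 rises to a double bond, C4 now bears the benzene ring and one hydrogen, and C6 bears two hydrogens at the end of the new alkene. The other is `[O:1]=[CH:2][OH:5]`, formic acid: O1-C2 rises to a double bond, C2-O5 drops to a single bond, and O5 now bears the former H4. Note for later: C2 has the same three neighbours on both sides, its hydrogen, O1 and O5, and the two oxygens swap roles, with O1 now the carbonyl oxygen and O5 the hydroxyl oxygen.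

Both barriers count from the reactant at its lowest located minimum, at B3LYP-D3(BJ)/def2-SVP, with geometries and harmonic frequencies of that level, as an ideal gas at 298.15 K and 1 atm; in this class one molecule passes through the saddle point. Added here are the changes in zero-point energy and thermal enthalpy and the entropy term, which is minus the temperature times the change in entropy. The barrier goes from 45.7 kcal/mol in electronic energy to 41.6 kcal/mol in free energy: by -4.1 kcal/mol. Over 208 counted reactions of the class: a median of -4.8 kcal/mol, -5.8 kcal/mol to -3.8 kcal/mol for four in five; here it lies inside that range. Taking 4.8 kcal/mol off the electronic barrier of each of these reactions gave the one in free energy to within 1.0 kcal/mol in at least four cases in five: the margin to keep. Here: 45.7 kcal/mol less 4.8 kcal/mol leaves 40.9 kcal/mol, against 41.6 kcal/mol computed: 0.7 kcal/mol apart, inside the margin.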